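`N#CC[C@@H:9]1[C:5](=O)[CH:4]=[C:1]1Cl>>N#CC/[CH:9]=[C:1](\Cl)[CH:4]=[C:5]=O`

`O=[C:5]1[CH:4]=[C:1](Cl)[C@@H:9]1Oc1ccccc1>>O=[C:5]=[CH:4]/[C:1](Cl)=[CH:9]/Oc1ccccc1`

Each of the two reactions drawn here, read from left to right, is an electrocyclic ring opening of a cyclobutenone to a vinylketene.

The single change between the two structures is the group on C9: the cyanomethyl member carries a methylene unit bearing a cyano group there, and the phenoxy member carries an oxygen atom bearing a phenyl ring. Each reactant is a ring of four carbon atoms that holds a ketone and a carbon-carbon double bond. In both members C5 is the ketone carbon, C4 bears a hydrogen and is double-bonded to C1, C1 bears a chlorine atom, and C9 bears a hydrogen and closes the ring through its bonds to C1 and C5. The bond changes are the same in both: C5-C9 breaks and the ring opens, and no new bond forms between atoms that were apart. C4-C1 drops to a single bond, while C5-C4 and C1-C9 each rise to a double bond. The varied group thus stands directly on C9, one end of the breaking bond. The cyano group and the phenyl ring each stand one atom away from C9, and their own bonds are unchanged. Each product is an open chain: the ketene unit, with its oxygen on C5, is joined through C4 to C1, which retains the chlorine atom, and C9 at the other end of the chain bears a hydrogen and the varied group.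

Both members' barriers are counted from the reactant at its lowest located minimum; all barriers here are electronic energies from one level, B3LYP-D3(BJ)/def2-SVP; one set of geometries, from the gas phase, serves both media; at 1.0 kcal/mol or less a gap counts as too close to call. In the gas phase the barrier is 22.6 kcal/mol for the cyanomethyl member and 19.9 kcal/mol for the phenoxy member; the phenoxy member's is the lower by 2.7 kcal/mol. For the cyanomethyl member the barrier in a conductor-like polarizable continuum model of acetonitrile is 23.9 kcal/mol, for the phenoxy member it is 20.9 kcal/mol; between the two lies a gap of 3.0 kcal/mol, the phenoxy member being the lower. With the change of medium the cyanomethyl member's barrier moves by +1.3 kcal/mol and the phenoxy member's by +1.0 kcal/mol; with its sign, as the phenoxy member's barrier less the cyanomethyl member's, the gap reads -2.7 kcal/mol and then -3.0 kcal/mol: a move of 0.3 kcal/mol. Across 350 counted pairs of 307 reactions in this class, a barrier's move has a median size of 1.4 kcal/mol, a gap's move one of 0.4 kcal/mol, and eight of ten gaps move by no more than 0.7 kcal/mol; the order that is called in the gas phase, in 237 pairs, stands in the conductor-like model of acetonitrile in 213, is turned round in none and is too close to call in 24; this pair is among those counted. As for a further pair of this class, what the gap is in the gas phase serves as the estimate in the conductor-like model of acetonitrile, and 0.7 kcal/mol is what eight of ten keep within; against a gap's 0.4 kcal/mol, a barrier's own median move is 1.4 kcal/mol: twice as much or more; the 0.7 kcal/mol comes from the spread of the gaps' moves and holds nothing of the error of the continuum model. Worked on this pair: a move of 0.3 kcal/mol, within the 0.7 kcal/mol that eight of ten keep; and the order stands: the lower barrier is the phenoxy member's in the gas phase and in the conductor-like model of acetonitrile.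

How often such an estimate holds was counted on some computed cases of the class; for further cases it may hold less often.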